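A: Here are the drawn structures: `ONC(=O)c1c(c([C:7]#[CH:1])sc1)N(Cc1ccccc1)S(=O)(=O)c1ccc(cc1)OC.c1c(OC)ccc(c1)[N:8]=[N+:3]=[N-:5]>>O=C(c1csc(c1N(S(c1ccc(OC)cc1)(=O)=O)Cc1ccccc1)-[c:7]1[n:5][n:3][n:8]([cH:1]1)-c1ccc(cc1)OC)NO`.

B: Which atoms matter on the left?

A: C7 sits on the thiophene ring and C1 is the terminal carbon of the alkyne. In the azide, N8 bears the anisyl ring, N3 is the central nitrogen and N5 is the terminal one.

B: And on the right?

A: C1-N8 and C7-N5 are new bonds, and they close the triazole ring of the product. In kind, the step is a cycloaddition of an azide to a terminal alkyne that gives the 1,4-triazole.

B: What would somebody say from the drawing?

A: The forecaster saw the structures, the bonds that change, the method and the questions, but no number. The forecaster reasoned that the barrier would come mostly from distorting the two partners. The forecaster thought that the methoxyphenyl group and the thienyl ring would change that picture only slightly.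

B: Did it count any binding between the partners?

A: The forecaster assumed some binding between them in the reference state. It reasoned that this binding would be partly lost at the transition state, and that the barrier would be pushed slightly upward.

B: And the forming bonds?

A: The forecaster expected C7-N5 to be the shorter of the two at the transition state. It reasoned that N5 would be the accessible end of the azide, and that C7 could carry developing charge through the thienyl ring. It expected C1-N8 to be the longer one, since the aryl-bearing N8 should be less accessible.

B: Then let us turn to the calculation. What lies behind its numbers?

A: Behind structures and energies stands OrbMol v2 (a neural network potential). The potential imitates ωB97M-V/def2-TZVPD. A small network trained on similar steps at the potential's target DFT level corrected both geometries and energies. Gas-phase electronic energy is meant, measured from the two partners' complex.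

B: What is the barrier?

A: The calculation returns an activation barrier of 27.8 kcal/mol. The blind guess of 23.0 kcal/mol for the barrier lies 4.8 kcal/mol under the calculated value. The barrier starts from a single arrangement and conformer of the partners, and a lower one may exist.

B: And the energy of the whole step?

A: The step comes with a -66.8 kcal/mol reaction energy between the minima at either end.

B: Now the bonds at the transition state.

A: Wiberg bond orders and charges are from GFN2-xTB. The new bonds appear there as C1-N8 with a bond order of 0.32 at the saddle point and C7-N5 with a bond order of 0.26. The alkyne carbons and the azide nitrogens appear as C1-C7 with a bond order of 2.47 and N3-N5 with a bond order of 2.13.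

B: What are the lengths? Take the product for reference.

A: The product has C1-N8 at 1.35 Å in the path's last minimum and C7-N5 measuring 1.36 Å at the path's product end.

B: And at the saddle point?

A: The computed saddle point shows C1-N8 of length 2.04 Å at the saddle. The guess of 2.22 Å for C1-N8 is 0.18 Å longer than the calculated value.

B: The other bond?

A: Next comes C7-N5 measuring 2.18 Å at the saddle. The guess of 2.03 Å for C7-N5 is 0.15 Å shorter than the calculated value.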